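`O=c1o[cH:8][c:5](C(F)(F)F)[cH:7][cH:2]1.c1ccc([C:1]#[CH:6])nc1>>O=C1O[C@@H:8]2[C:5](C(F)(F)F)=[CH:7][C@H:2]1[CH:6]=[C:1]2c1ccccn1`

`O=c1o[cH:8][c:5](C(F)(F)F)[cH:7][cH:2]1.[CH:6]#[CH:1]>>O=C1O[C@@H:8]2[C:5](C(F)(F)F)=[CH:7][C@H:2]1[CH:6]=[CH:1]2`

One class holds both reactions shown: taken from left to right as drawn, either one is a Diels-Alder reaction of a 2-pyrone with an alkyne.

Both members start from the same pyrone, a ring of the carbonyl carbon, the ring oxygen, C8, C5, C7 and C2, with the trifluoromethyl group on C5. C8 is bonded to the ring oxygen, and C2 to the carbonyl carbon. The other molecule on the left-hand side is an alkyne with the triple bond C6-C1, and C6 carries a hydrogen in both members. The right-hand side of each reaction is a single molecule that holds every atom of the two on the left. Two bonds are new there, C2-C6 and C8-C1, and none is gone. C2 and C8 are now linked by three bridges: the carbonyl carbon with the ring oxygen, C7 with C5, and C6 with C1. In the bridge of C7 and C5, C7-C5 rises to a double bond, while C2-C7 and C5-C8 drop to single bonds. C6-C1 is a double bond on the right-hand side.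

The one group that is changed sits on C1. In the 2-pyridyl member C1 carries a 2-pyridyl ring, bonded through the ring carbon next to the nitrogen, and in the hydrogen member C1 carries a hydrogen. On the left-hand side this group stands on an alkyne carbon. On the right-hand side it stands on the same atom, now an alkene carbon bonded to C8, and thus directly on an atom with a new bond. The pyridine nitrogen lies two bonds from C1.

Lower means further towards the negative; at 1.0 kcal/mol or less apart, two reaction energies are too close to call; what is compared throughout is the electronic reaction energy in the gas phase; a reaction energy is, for both members, the difference between the separate, relaxed molecules of the two sides, left-hand side subtracted from right-hand side; the four numbers rest on the structures optimised at B3LYP-D3(BJ)/def2-SVP. At B3LYP-D3(BJ)/def2-SVP the reaction energy of the 2-pyridyl member is -43.5 kcal/mol and that of the hydrogen member -39.7 kcal/mol; the difference comes to 3.8 kcal/mol, and the lower value belongs to the 2-pyridyl member. At B3LYP-D3(BJ)/def2-TZVP, -36.0 kcal/mol is computed as the reaction energy of the 2-pyridyl member, -33.3 kcal/mol as that of the hydrogen member; the difference comes to 2.7 kcal/mol, and the lower value belongs to the 2-pyridyl member. The hydrogen member's reaction energy less the 2-pyridyl member's equals the energy of an exchange on paper, in which the hydrogen member's reaction runs forwards and the 2-pyridyl member's backwards. The 2-pyridyl member's reaction energy shifts by +7.5 kcal/mol between B3LYP-D3(BJ)/def2-SVP and B3LYP-D3(BJ)/def2-TZVP; the hydrogen member's shifts by +6.4 kcal/mol; that takes the difference from +3.8 kcal/mol to +2.7 kcal/mol: a change of 1.1 kcal/mol. In this class, where 533 pairs of 315 reactions are counted, this change of level shifts a reaction energy by 7.0 kcal/mol and the difference within a pair by 0.5 kcal/mol, median sizes; in eight pairs out of ten the difference changes by at most 1.0 kcal/mol; ranking is possible at B3LYP-D3(BJ)/def2-SVP for 414 pairs: at B3LYP-D3(BJ)/def2-TZVP the ranking comes out the same in 377, opposite in none, too close to call in 37; this pair is part of that count. For a pair of the class that was not counted, the difference at B3LYP-D3(BJ)/def2-TZVP can be put equal to the one at B3LYP-D3(BJ)/def2-SVP, a rule that is off by 1.0 kcal/mol or less eight times out of ten; of the 414 ranked pairs the ranking survives in 377; single reaction energies are shifted at least twice as much, 7.0 kcal/mol against 0.5 kcal/mol in the median; the counts compare one setting with the other and give no verdict on either level. Carried over unchanged, this pair's difference would be off by 1.1 kcal/mol, outside the 1.0 kcal/mol allowed; the ranking is the same both times: the 2-pyridyl member lies lower at B3LYP-D3(BJ)/def2-SVP and at B3LYP-D3(BJ)/def2-TZVP.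

How often such an estimate holds was counted on some computed cases of the class; for further cases it may hold less often.

On the same geometries the more reliable ωB97M-V/def2-TZVP gives reaction energies of -44.3 kcal/mol for the 2-pyridyl member and -41.0 kcal/mol for the hydrogen member.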